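I start at the reactant end of the path, with two separate molecules and no new bond between them. The step as drawn is `O=[N+]([O-])c1cccc([C:8]#[N+:1][S-:6])c1.C[C:2]#[C:3]Br>>C[c:2]1[s:6][n:1][c:8](-c2cccc([N+](=O)[O-])c2)[c:3]1Br`. The step drawn here, read from left to right, is a 1,3-dipolar cycloaddition of a nitrile sulfide to an alkyne.

I read the partners one at a time. In `O=[N+]([O-])c1cccc([C:8]#[N+:1][S-:6])c1` a benzene ring carries a nitro group, and C8 is attached meta to it. C8 is triply bonded to N1, and N1 is singly bonded to S6. N1 carries the formal positive charge and S6 the formal negative charge. That gives me a chain of three atoms, with C8 and S6 at its two ends. In `C[C:2]#[C:3]Br` a triple bond joins C2 and C3. C2 carries a methyl group and C3 carries a bromine atom. The two ends of each partner differ, so the drawing has to say which way round they meet. It does: C8 goes to C3, and S6 goes to C2.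

Two bonds form, C8-C3 and S6-C2. I write down the product, `C[c:2]1[s:6][n:1][c:8](-c2cccc([N+](=O)[O-])c2)[c:3]1Br`. It holds a five-membered ring. Walking round it, I pass S6, N1, C8, C3 and C2, and then I am back at S6. The methyl group stays on C2, the bromine atom on C3, and the ring with the nitro group on C8. The formal charges on N1 and S6 are gone in the drawing.

That settles the structures. Now I need numbers, and I fix what they mean. To keep them straight: unless something else is named, an energy here is an electronic energy at B3LYP-D3(BJ)/def2-SVP in the gas phase, and a barrier is counted from the complex of the two partners. By bond order is meant the Wiberg bond order in the IAO basis, by charge the IAO charge. The path runs in one stage.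

Where does the transition state lie? The transition state comes at 21% of the stretch of the path in which the bonds change. Judged by how far the bond changes have come, the transition state is early.

How high is it? The calculation gives a barrier in electronic energy above the complex of the two partners at B3LYP-D3(BJ)/def2-SVP in the gas phase that comes to 17.0 kcal/mol. Beside it the calculation places a barrier in electronic energy above the complex of the two partners at ωB97M-V/def2-TZVP//B3LYP-D3(BJ)/def2-SVP in the gas phase that comes to 18.8 kcal/mol.

I turn to the atoms, to C8 and C3, then to S6 and C2. How far apart do they stand? 24% into the stretch of the path in which the bonds change, the electronic energy at B3LYP-D3(BJ)/def2-SVP in the gas phase stands at 16.8 kcal/mol above the complex of the two partners; C8-C3 is 2.33 Å long (bond order 0.25), S6-C2 is 2.71 Å long (0.25).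

I stay with C8-C3 and S6-C2 and move along the path. What lengths do they reach? 99% into that stretch the energy stands at -60.5 kcal/mol; C8-C3 is 1.48 Å long (bond order 1.17), S6-C2 is 1.86 Å long (1.09).

At 99% of that stretch the path is not yet at its end: the energy there lies 14.9 kcal/mol above the minimum at the product end of the path. The calculation closes with a reaction energy of -75.4 kcal/mol in electronic energy between the minima at the two ends of the path at B3LYP-D3(BJ)/def2-SVP in the gas phase. With the geometries unchanged, a better level, ωB97M-V/def2-TZVP, gives this step a reaction energy of -85.0 kcal/mol.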